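`CC(C)/[CH:8]=[S+:3]/[O-:4].C[C:1]#[CH:9]>>CC(C)[C@@H:8]1[S:3][O:4][CH:9]=[C:1]1C`

`CC(C)/[CH:8]=[S+:3]/[O-:4].FC(F)[C:1]#[CH:9]>>CC(C)[C@H:8]1[S:3][O:4][CH:9]=[C:1]1C(F)F`

As drawn, from left to right, either reaction is a 1,3-dipolar cycloaddition of a sulfine (a thiocarbonyl oxide) to an alkyne.

The single change between the two structures is the group on C1: the methyl member carries a methyl group there, the difluoromethyl member a difluoromethyl group. C1 is an alkyne carbon and a reacting atom, and the changed group stands directly on it, on an atom that gains a bond. Each alkyne is terminal, with a hydrogen on C9. The other molecule is the same sulfine in both members: C8 carries an isopropyl group and a hydrogen and is double-bonded to S3, which bears the formal positive charge, and S3 is bonded to O4, which bears the formal negative charge. The bond changes are identical in the two reactions. Two bonds form, C8-C1 and O4-C9, and the three-atom unit C8, S3, O4 adds across the alkyne. C8-S3 drops to a single bond, and C1-C9 ends as a double bond. No bond breaks as drawn. Each product is a neutral ring of five atoms, joined in the sequence C8, S3, O4, C9, C1. It keeps the sulfur-oxygen link, has its double bond between C9 and C1, and carries the isopropyl group on C8.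

Either member's barrier starts from the separated molecules; the barriers are given in electronic energy, all of them at B3LYP-D3(BJ)/def2-SVP; the geometries come from the gas phase for both media; two barriers that lie 1.0 kcal/mol or less apart count as too close to call. In the gas phase the calculation gives 13.8 kcal/mol for the methyl member and 7.4 kcal/mol for the difluoromethyl member; the gap is 6.4 kcal/mol, and the lower barrier is the difluoromethyl member's. In a conductor-like polarizable continuum model of acetonitrile one finds a barrier of 16.5 kcal/mol for the methyl member and of 10.7 kcal/mol for the difluoromethyl member: the two lie 5.8 kcal/mol apart, and the difluoromethyl member has the lower barrier. The methyl member's barrier moves by +2.7 kcal/mol from the gas phase to the conductor-like model of acetonitrile, the difluoromethyl member's by +3.3 kcal/mol; with its sign, as the difluoromethyl member's barrier less the methyl member's, the gap reads -6.4 kcal/mol and then -5.8 kcal/mol: a move of 0.6 kcal/mol. Among 562 counted pairs that 457 reactions of the class form, a single barrier moves by a median of 3.0 kcal/mol, the gap of a pair by a median of 0.4 kcal/mol, signs left aside; eight of ten gaps stay within 1.0 kcal/mol; of the 276 pairs whose gap is called in the gas phase, the order in the conductor-like model of acetonitrile is the same in 221, the reverse in 1 and too close to call in 54; the count takes in this pair too. With a further pair of the class in view, the gap in the gas phase stands for the gap in the conductor-like model of acetonitrile, give or take 1.0 kcal/mol in eight cases of ten; a single barrier is another matter: its median move, 3.0 kcal/mol, is at least twice the gap's, 0.4 kcal/mol; none of these numbers says how accurate the continuum model is. Here the gap moves by 0.6 kcal/mol, which is within the allowance of 1.0 kcal/mol; the order of the two holds, with the difluoromethyl member the lower in the gas phase as in the conductor-like model of acetonitrile.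

How often such an estimate holds was counted on some computed cases of the class; for further cases it may hold less often.

A basis as small as def2-SVP describes oxidised sulfur poorly. The gas-phase barriers are better taken from ωB97M-V/def2-TZVP, which on the same geometries gives 24.5 kcal/mol for the methyl member and 18.6 kcal/mol for the difluoromethyl member.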